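A forecaster working blind has the drawn structures, the bonds that change, the level and the medium, and no number from the calculation. The reaction as drawn is `COC(C)(C)[CH:5]=[O+:7][BH-:4](C)C>>COC(C)(C)[CH2:5][O:7][B:4](C)C`. The step drawn here, read from left to right, is a hydride shift from boron to carbon in the Lewis adduct of a borane and a carbonyl compound. On the left, O7 bears a formal positive charge and B4 a formal negative charge. B4 carries H4, two methyl groups and O7, while C5 is double bonded to O7 and joined to a carbon with two methyl groups and a methoxy group. On the right, the formal charges are gone, and O7 links C5 to B4. H4 moves from B4 to C5: H4-C5 forms, B4-H4 breaks, and C5-O7 drops to a single bond.

The forecaster reasoned that the neutral product should lie strongly downhill of the charged adduct. It reasoned that O7 bound to boron should make C5 quite electrophilic. The forecaster argued that the methoxy-bearing carbon next to C5 should pull electron density away and favor attack by the hydride. The forecaster judged that the two methyl groups on B4 would make that center a moderately willing source of hydride. A cost was expected on the other side, since H4 would have to bridge boron and carbon while the oxygen-boron bond stayed in place. The forecaster concluded that the driving force should keep the barrier in check. For the geometry, the forecaster reasoned that so strong a driving force should put the transition state toward the reactant. It expected B4-H4 to be only modestly stretched and H4-C5 to be still long. The forecaster inferred a figure for the barrier and a distance for each of these two bonds, and it judged the transition state to be early.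

The level is ωB97M-V/def2-TZVP//B3LYP-D3(BJ)/def2-SVP in the gas phase, the energies are given in electronic energy and a barrier is counted from the reactant at its lowest located minimum, unless something else is named. How high is the barrier? The calculation gives a barrier of 11.7 kcal/mol in electronic energy above the reactant at its lowest located minimum at ωB97M-V/def2-TZVP//B3LYP-D3(BJ)/def2-SVP in the gas phase. The blind forecast of 14.0 kcal/mol for the barrier in electronic energy above the reactant at its lowest located minimum at ωB97M-V/def2-TZVP//B3LYP-D3(BJ)/def2-SVP in the gas phase lies 2.3 kcal/mol over the calculated value. For the step as a whole there is a reaction energy that comes to -46.0 kcal/mol in electronic energy between the reactant and the product, each at its lowest located minimum at ωB97M-V/def2-TZVP//B3LYP-D3(BJ)/def2-SVP in the gas phase.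

Now the geometry. H4 starts on B4 with a B4-H4 distance of 1.23 Å at the reactant end of the path. Then comes a B4-H4 distance of 1.26 Å at the transition state. The forecast of 1.35 Å for B4-H4 is 0.09 Å longer than the calculated value and counts as a hit. On the carbon side, the new bond ends with an H4-C5 distance of 1.10 Å at the product end of the path. The optimised structure on the way there has an H4-C5 distance of 1.96 Å at the transition state. The forecast of 1.45 Å for H4-C5 is 0.51 Å shorter than the calculated value.

Charges are IAO charges and bond orders are Wiberg bond orders in the IAO basis, at B3LYP-D3(BJ)/def2-SVP. How far has each bond come? The bonds to H4 appear as H4-C5 with a bond order of 0.10 at the transition state and B4-H4 with a bond order of 0.79. The bonds to O7 appear as C5-O7 with a bond order of 1.50 and B4-O7 with a bond order of 0.48. H4-C5 has covered 11% of the way to its product bond order, and B4-H4 has covered 17% of the way to its product bond order. The two forming and breaking bonds have made 14% of their change in bond order on average, and the calculation has a synchronicity of 0.78 at the transition state. Along the path the bonds change in one stage. The blind forecast that the transition state would be early holds: the transition state is early.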